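What has to happen to the bonds of `C[C:9](=O)[C@@H:5](C)[CH2:4]C`? C5-C9 breaks and C4-H4 breaks, while C9-H4 forms. The acetyl carbon C9 leaves C5 and takes up the hydrogen H4 that stood on the neighbouring carbon C4. In the drawn products C5-C4 rises to a double bond. What is left is the alkene `C/[CH:4]=[CH:5]\C` beside the aldehyde `C[CH:9]=O`. At the saddle point the reacting atoms C9, C5, C4 and H4 form a ring of four atoms.

The structures say that much and nothing about cost. Before any energy can be trusted, a sceptic has to know what it is an energy of, from where it is counted and at which level the stationary points were located. The convention is this: barriers are counted from the minimum at the reactant end of the path; unless something else is named they are given in electronic energy, in the gas phase, at B3LYP-D3(BJ)/def2-SVP. The saddle point and the minima on both sides of it were optimised at that level, and every other level enters as a single point on those same structures.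

Three things are then open. How high is the barrier at each level? How do the two ends of the path compare in energy? By how much does the barrier differ when the level is exchanged?

To the height: the barrier in electronic energy above the minimum at the reactant end of the path in the gas phase, always with the saddle point and the minima on both sides as optimised at B3LYP-D3(BJ)/def2-SVP, comes to 79.4 kcal/mol at B3LYP-D3(BJ)/def2-SVP, 79.4 kcal/mol at B3LYP/def2-SVP and 80.8 kcal/mol at M06-2X/def2-TZVP.

Next the two ends of the path. At the geometry's own level the calculation finds a reaction energy in electronic energy between the minima at the two ends of the path at B3LYP-D3(BJ)/def2-SVP in the gas phase that comes to 24.3 kcal/mol. The single points of the second level yield a reaction energy in electronic energy between the minima at the two ends of the path at B3LYP/def2-SVP//B3LYP-D3(BJ)/def2-SVP in the gas phase that comes to 22.5 kcal/mol. The third level comes out with a reaction energy in electronic energy between the minima at the two ends of the path at M06-2X/def2-TZVP//B3LYP-D3(BJ)/def2-SVP in the gas phase that comes to 24.7 kcal/mol.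

There remains the question of the differences in the barrier, taken in the same order of levels. For the second level, set against B3LYP-D3(BJ)/def2-SVP, B3LYP/def2-SVP//B3LYP-D3(BJ)/def2-SVP moves the barrier, counted from the minimum at the reactant end of the path, by 0.0 kcal/mol, which counts as about the same, both in electronic energy in the gas phase. For the third, set against B3LYP-D3(BJ)/def2-SVP, M06-2X/def2-TZVP//B3LYP-D3(BJ)/def2-SVP raises the barrier, counted from the minimum at the reactant end of the path, by 1.4 kcal/mol, both in electronic energy in the gas phase.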